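`Clc1ccccc1[CH2:1]/[CH:7]=[CH:2]\[CH:10]=[CH:4]/[CH:8]=[CH2:11]>>Clc1ccccc1/[CH:1]=[CH:7]/[CH:2]=[CH:10]\[CH:4]=[CH:8]/[CH3:11]`

`C1CC([CH2:1]/[CH:7]=[CH:2]\[CH:10]=[CH:4]/[CH:8]=[CH2:11])C1>>C1CC(/[CH:1]=[CH:7]/[CH:2]=[CH:10]\[CH:4]=[CH:8]/[CH3:11])C1`

Taken from left to right as drawn, the one reaction is a [1,7]-sigmatropic hydrogen shift and so is the other.

Both members are built on the same seven-carbon chain, C1, C7, C2, C10, C4, C8, C11, and each carries H1 at one end of that chain on the left-hand side and at the other end on the right-hand side. On the left-hand side of each reaction stands a molecule whose C1 is a methylene carbon bearing H1 and one group, and whose C11 is a terminal methylene carbon. On the right-hand side stands a molecule whose C11 is a methyl carbon and whose C1 is an alkene carbon bearing that group. The right-hand side has the new C11-H1 bond, and the C1-H1 bond is lost. C1-C7, C2-C10 and C4-C8 each rise to a double bond; C7-C2, C10-C4 and C8-C11 each drop to a single bond. The one group that differs is the substituent on C1: a 2-chlorophenyl group in the 2-chlorophenyl member, a cyclobutyl group in the cyclobutyl member. On both sides it is bonded through one ring carbon directly to C1, an atom whose bonds change, at the end of the chain opposite C11. In the 2-chlorophenyl member the chlorine is borne by the ring carbon adjacent to the one bonded to C1.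

Only the kind of energy changes; level and medium stay B3LYP-D3(BJ)/def2-SVP and the gas phase; one definition serves both members: right-hand side less left-hand side, taken between the reactant and the product, each at its lowest located minimum; structures are not part of the comparison: reactants and products are those of B3LYP-D3(BJ)/def2-SVP, and so are the harmonic frequencies; two reaction energies within 1.0 kcal/mol of each other are too close to call; otherwise the more negative one is named as the lower; each free energy is that of ideal gases at 1 atm and 298.15 K.

The 2-chlorophenyl member has a reaction energy of -6.4 kcal/mol in electronic energy, the cyclobutyl member one of -3.4 kcal/mol: a difference of 3.0 kcal/mol, and the 2-chlorophenyl member lies lower.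

In free energy, -7.5 kcal/mol is computed as the reaction energy of the 2-chlorophenyl member, -4.0 kcal/mol as that of the cyclobutyl member: the 2-chlorophenyl member is lower in reaction energy by 3.5 kcal/mol.

The difference, the cyclobutyl member's reaction energy less the 2-chlorophenyl member's, is itself a reaction energy: that of a formal exchange, the cyclobutyl member's reaction run forwards and the 2-chlorophenyl member's run backwards.

On going from electronic energy to free energy the reaction energy of the 2-chlorophenyl member shifts by -1.1 kcal/mol, the one of the cyclobutyl member by -0.6 kcal/mol; the difference was +3.0 kcal/mol and becomes +3.5 kcal/mol: a change of 0.5 kcal/mol.

The count for this class covers 140 pairs built from 63 reactions: this change of the kind of energy shifts a reaction energy by 0.3 kcal/mol and the difference within a pair by 0.5 kcal/mol, median sizes; in eight pairs out of ten the difference changes by at most 0.8 kcal/mol; of 90 pairs with a lower member in electronic energy, that member is still the lower in free energy in 80, the other one in none, and the call is too close in 10; this pair is part of that count.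

Given a further pair from this class, the difference in electronic energy is kept as the estimate in free energy, with 0.8 kcal/mol either way covering eight cases out of ten; in 80 of the 90 ranked pairs the lower member stays the same; here the difference is no steadier than a single reaction energy, whose median shift is 0.3 kcal/mol against 0.5 kcal/mol; the counts compare one setting with the other and give no verdict on the harmonic treatment.

This pair's own difference changes by 0.5 kcal/mol between the two settings, within the rule's 0.8 kcal/mol; in electronic energy as in free energy, the lower reaction energy belongs to the 2-chlorophenyl member.

How often such an estimate holds was counted on some computed cases of the class; for further cases it may hold less often.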